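Start with the groups at the reacting atoms, as you can read them off this drawing: `C[c:10]1[n:1][cH:4][cH:5][n:7][n:6]1.CC(C)C[CH:3]=[CH2:9]>>CC(C)C[C@@H:3]1[C@H:5]2[CH:4]=[N:1][C@:10](C)([N:6]=[N:7]2)[CH2:9]1`. The step drawn here, read from left to right, is a Diels-Alder reaction of an azine with an alkene or allene.

What is each molecule? On the left you have `C[c:10]1[n:1][cH:4][cH:5][n:7][n:6]1`, the azine, a six-membered ring of three nitrogen atoms and three carbon atoms. Its reacting atoms are C10 and C5, which stand across the ring from each other. C10 carries a methyl group, and C5 carries a hydrogen. And what does the alkene bring? That is `[CH2:9]=[CH:3]CC(C)C`, with its double bond at C3-C9. C9 is a methylene end, and C3 carries one hydrogen and an isobutyl group.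

Which bonds are new on the product side? Two bonds form: C10-C9 and C5-C3. Which are gone? No bond breaks as drawn, but C3-C9 drops to a single bond. In the azine ring, C10-N6, N7-C5, C10-N1 and C4-C5 each drop to a single bond, while N6-N7 rises to a double bond and N1-C4 rises to a double bond.

And what do you have on the right? You have one molecule, `CC(C)C[C@H:3]1[CH2:9][C@:10]2(C)[N:1]=[CH:4][C@H:5]1[N:7]=[N:6]2`, a bicyclic compound with C10 and C5 as its bridgeheads. Three bridges of two atoms each link them: C4 and N1, N7 and N6, C3 and C9. The drawing fixes the configuration at C3, C5 and C10.

A reaction energy here is the product side's energy less the reactant side's, taken between the separate, relaxed molecules of the two sides; energies, geometries and harmonic frequencies alike come from B3LYP-D3(BJ)/def2-SVP, gas phase; throughout this class two molecules become one; free energies are for ideal gases at 298.15 K, each species at 1 atm. For this step the calculation gives a reaction energy of -14.5 kcal/mol in electronic energy and of 4.8 kcal/mol in free energy: its correction is +19.3 kcal/mol. +16.2 kcal/mol is the entropy term by itself: two freely moving molecules have become one, which trades translation and rotation for vibration; zero-point energy and thermal enthalpy make up the other +3.1 kcal/mol of the correction. Leaving the class aside and counting all 22,021 computed steps in which two molecules become one, none larger than 28 non-hydrogen atoms, the correction has a median of +18.1 kcal/mol, and four in five lie between +16.1 kcal/mol and +19.7 kcal/mol; a step of an unknown class can go by this: add 18.1 kcal/mol to its electronic reaction energy, give or take 2.0 kcal/mol. That count is mostly of cycloadditions, though, and a whole class of any kind can lie outside its margin, often at about 15 kcal/mol. Narrowed to this class (586 counted steps) the median correction is +18.7 kcal/mol and four in five fall between +17.4 kcal/mol and +20.2 kcal/mol; this step's own correction lies inside that range. On a further step of the class the estimate of the reaction energy in free energy is its electronic reaction energy plus 18.7 kcal/mol, give or take 1.5 kcal/mol, as far as that range reaches from the median; both margins are on the correction between the two kinds of energy, neither on the level's own error. Here the rule by the count of molecules yields 3.6 kcal/mol and the calculation 4.8 kcal/mol: a gap of 1.2 kcal/mol, inside that rule's margin of 2.0 kcal/mol. The class's rule, worked likewise: -14.5 kcal/mol plus 18.7 kcal/mol gives 4.2 kcal/mol, 0.6 kcal/mol from the computed 4.8 kcal/mol, inside the class's margin of 1.5 kcal/mol; of the two the class's rule lands nearer.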